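`O=[C:2]([CH:1]=[N+:9]=[N-:8])[CH2:5]F`

Three bonds carry the reaction as drawn: C5-C1 forms, C5-C2 breaks, and C1-N9 breaks. The reactant is `O=[C:2]([CH:1]=[N+:9]=[N-:8])[CH2:5]F`. In it C1 bears one hydrogen and the two-nitrogen unit, attached through N9, and is bonded to the carbonyl carbon C2. C2 in turn holds the fluoromethyl carbon C5. The products are `[N:8]#[N:9]` and `O=[C:2]=[CH:1][CH2:5]F`. In the second product C5 is attached to C1, and C2 keeps only its oxygen and C1 as neighbours. The fluoromethyl group therefore moves from one carbon to the adjacent one, while the two nitrogen atoms leave as a separate molecule. In the drawn structures C2-C1 rises to a double bond and N8-N9 rises to a triple bond.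

The structures alone leave several things open. Does the nitrogen leave while the fluoromethyl group moves, or do these events come one after the other? Where on the path does the transition state lie? How high is the barrier, and where does the energy stand when the bonds have finished changing?

Two conventions are needed to follow the path. On the first, bond orders are Wiberg bond orders in the IAO basis. On the second, energies are given in electronic energy at B3LYP-D3(BJ)/def2-SVP in the gas phase, unless something else is named, and a barrier is counted from the minimum at the reactant end of the path.

The place to look at near the reactant end is C1, which still holds N9 and has C5 two bonds away. There, at 3% of the stretch of the path in which the bonds change the electronic energy at B3LYP-D3(BJ)/def2-SVP in the gas phase is 17.8 kcal/mol above the minimum at the reactant end of the path, with C5-C1 at 2.48 Å (bond order 0.02), C5-C2 at 1.55 Å (0.92), C1-N9 at 1.49 Å (1.11). The next thing to inspect is the distance from C1 to the departing nitrogen, set against the two distances from C5 to its old and new partners. In the calculation, at 26% of that stretch the energy is 42.3 kcal/mol, with C5-C1 at 2.30 Å (bond order 0.10), C5-C2 at 1.58 Å (0.83), C1-N9 at 1.89 Å (0.49). How do these three bonds stand in sequence? As for the nitrogen and the new carbon-carbon bond, along the path C5-C1 lags behind C1-N9. For the old anchor of the migrating group, along the path C5-C2 lags behind C1-N9. The positions of the individual changes can be given one by one: C1-N9 reaches half of its change at 19% of the stretch of the path in which the bonds change, whereas C5-C2 reaches half of its change at 59% of that stretch and C5-C1 reaches half of its change at 63% of that stretch. On the shape of the whole process, along the path the bonds change in one stage.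

The question of the saddle point comes next, and the transition state lies at 38% of the stretch of the path in which the bonds change. The geometry to examine is again the triangle of C5, C1 and C2, with N9 on its way out. At the top, at 38% of the stretch of the path in which the bonds change the electronic energy at B3LYP-D3(BJ)/def2-SVP in the gas phase is 44.5 kcal/mol above the minimum at the reactant end of the path, with C5-C1 at 2.20 Å (bond order 0.19), C5-C2 at 1.62 Å (0.75), C1-N9 at 2.10 Å (0.26). The computed path has a barrier in electronic energy above the minimum at the reactant end of the path at B3LYP-D3(BJ)/def2-SVP in the gas phase that comes to 44.5 kcal/mol. A single-point energy on the same geometries yields a barrier in electronic energy above the minimum at the reactant end of the path at ωB97M-V/def2-TZVP//B3LYP-D3(BJ)/def2-SVP in the gas phase that comes to 35.9 kcal/mol.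

Beyond the saddle point the migrating carbon is the atom to watch, together with the separation of the nitrogen molecule from C1. At the product end, at 100% of the stretch of the path in which the bonds change the electronic energy at B3LYP-D3(BJ)/def2-SVP in the gas phase is 7.6 kcal/mol below the minimum at the reactant end of the path, with C5-C1 at 1.55 Å (bond order 0.94), C5-C2 at 2.10 Å (0.10), C1-N9 at 2.86 Å (0.00).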